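`C[C:1](=[CH2:7])[CH2:2][O:4][S@:9](=O)c1cccnc1`

Five reacting atoms, C7, C1, C2, O4 and S9, make up the ring in which the bonds change, and the reaction as drawn is `C[C:1](=[CH2:7])[CH2:2][O:4][S@:9](=O)c1cccnc1>>C[C:1]([CH2:7][S:9](=O)(c1cccnc1)=[O:4])=[CH2:2]`. The step drawn here, read from left to right, is a [2,3] rearrangement of an allyl sulfinate to an allyl sulfone.

Start on the left. C7 is a methylene end, double-bonded to C1. C1 carries a methyl group and is joined to C2, a methylene group bonded to O4. O4 is bonded to S9, and S9 also carries a doubly bonded oxygen and a pyridine ring. On the right, C7 is bonded to S9, C2 is the methylene end of the double bond, and S9 carries two oxygens. Two drawn changes stand out: C7-S9 is a new bond, and C2-O4 is lost. In the same step C1-C2 rises to a double bond, C7-C1 drops to a single bond, and O4-S9 gains double-bond character.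

Does C2-O4 break before C7-S9 starts to form, or do both change along a single path? In the calculation, the path runs in one stage. How far apart are the reacting atoms at the top of that path? The optimised structure has 2.55 Å for C7-S9 and 2.09 Å for C2-O4 at the transition state. For scale, the path has C2-O4 measuring 1.44 Å at the reactant end of the path and C7-S9 measuring 1.84 Å at the product end of the path.

How far has each bond come? Here, by bond order is meant the Wiberg bond order in the IAO basis, by charge the IAO charge, at B3LYP-D3(BJ)/def2-SVP. C2-O4 has made 63% of its change in bond order at the transition state, and C7-S9 has made 28% of its change in bond order. As for the sequence, along the path C7-S9 lags behind C2-O4. The two bonds change with a synchronicity of 0.62 at the transition state. Where does this place the structure between reactant and product? Computed along the path, the transition state is central.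

Which atoms change their charge as the carbon-oxygen bond opens? At oxygen, the calculation places O4 with a charge of -0.57 e at the reactant end of the path beside O4 with a charge of -0.75 e at the transition state. At sulfur, the pair is S9 with a charge of 1.24 e at the reactant end of the path and S9 with a charge of 1.44 e at the transition state.

How high is the climb, and where does the step end? Unless something else is named, an energy here is an electronic energy at PBE0-D3(BJ)/def2-SVP on geometries from B3LYP-D3(BJ)/def2-SVP in the gas phase and a barrier is counted from the minimum at the reactant end of the path. The climb comes out as a barrier of 37.3 kcal/mol above the minimum at the reactant end of the path, in electronic energy at PBE0-D3(BJ)/def2-SVP//B3LYP-D3(BJ)/def2-SVP in the gas phase. The step ends with a reaction energy that comes to -0.5 kcal/mol between the minima at the two ends of the path, in electronic energy at PBE0-D3(BJ)/def2-SVP//B3LYP-D3(BJ)/def2-SVP in the gas phase. Oxidised sulfur needs a larger basis than def2-SVP. With the geometries unchanged, a better level, ωB97M-V/def2-TZVP, gives this step a reaction energy of -10.7 kcal/mol.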